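Seeing the two structures, the forecaster thought of a cycloaddition. It pictured a chain of three nitrogens closing onto the two carbons of an alkene.

What do the drawn structures offer? Partner A is `C/[N:7]=[N+:6](\C)[N-:2]C(C)=O`, which bears N2, N6 and N7, and partner B is `[CH2:5]=[CH:8]C`, which bears C5 and C8. The chain runs from N2, which carries an acetyl group and a formal negative charge, through N6, which carries a methyl group and a formal positive charge, to N7, which carries a second methyl group. In partner B, C8 bears a methyl group and C5 is the terminal methylene carbon. N7-C5 and N2-C8 are the new bonds, and they close a five-membered ring of three nitrogens and two carbons.

Which of the new bonds should run in front? The forecaster reasoned that the acetyl group would pull electron density out of the chain. It judged partner B an ordinary, slightly electron-rich alkene. It expected the alkene to donate into the chain. It thought N7 should be the better acceptor and C5 the more exposed carbon. The forecaster concluded that N7-C5 should be further along at the transition state than N2-C8. It reasoned that N2-C8 should form where the acyl-bearing nitrogen meets the internal carbon with its methyl group.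

How high should the climb be? The forecaster judged the chain a reactive dipole and the new ring easy to form, and it inferred its barrier from these two points. That barrier would be counted from a weakly bound complex of the partners.

Where on the path should the saddle point stand? The forecaster pictured the two new bonds as stretched beyond their final lengths yet clearly forming. It expected the transition state near the middle of the path.

How many stages does the path have? In the calculation, the path runs in one stage, and the saddle point has a single imaginary frequency of 358i cm-1. The motion in that mode divides between the new bonds. N7-C5 makes up 50% of the stretching of the two forming bonds in the imaginary mode. N2-C8 makes up 50% of the stretching of the two forming bonds in the imaginary mode.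

How far apart do the reacting atoms stand at the saddle point? The optimised structure has an N7-C5 distance of 2.18 Å at the transition state. The forecast of 2.15 Å for N7-C5 was 0.03 Å too short, which counts as a hit. The second new bond comes out with an N2-C8 distance of 2.19 Å. The forecast of 2.35 Å for N2-C8 was 0.16 Å too long. The finished ring has an N7-C5 distance of 1.46 Å at the product end of the path and an N2-C8 distance of 1.48 Å.

How far have the bonds themselves come at that point? The charges are IAO charges and the bond orders are of Wiberg's kind, in the IAO basis, at B3LYP-D3(BJ)/def2-SVP. The two new bonds carry a bond order of 0.36 for N7-C5 at the transition state and a bond order of 0.31 for N2-C8. The three bonds within the partners carry a bond order of 1.32 for N7-N6, a bond order of 1.54 for C5-C8 and a bond order of 1.23 for N6-N2. N7-C5 has covered 36% of the way to its product bond order, and N2-C8 has covered 33% of the way to its product bond order. The two forming bonds have made 35% of their change in bond order on average, with a synchronicity of 0.96 at the transition state. The blind forecast that the transition state would be central does not hold: the saddle point is early.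

The energies come next. Unless something else is named, an energy here is an electronic energy at ωB97M-V/def2-TZVP on geometries from B3LYP-D3(BJ)/def2-SVP in the gas phase, and a barrier is counted from the complex of the two partners. The step as a whole comes with a reaction energy in electronic energy between the minima at the two ends of the path at ωB97M-V/def2-TZVP//B3LYP-D3(BJ)/def2-SVP in the gas phase that comes to -41.5 kcal/mol.

What does it cost to bring the partners into shape for the saddle point? The electronic distortion energy of partner B at B3LYP-D3(BJ)/def2-SVP in the gas phase, 6.3 kcal/mol, is smaller than that of partner A, 14.0 kcal/mol. Once distorted, the partners meet with an electronic interaction energy of -15.6 kcal/mol between the two distorted partners at the transition state at B3LYP-D3(BJ)/def2-SVP in the gas phase.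

How high is the climb, then? Two figures describe it. The calculation gives a barrier of 4.8 kcal/mol in electronic energy above the separated molecules at B3LYP-D3(BJ)/def2-SVP in the gas phase. Its companion figure is a barrier of 16.9 kcal/mol in electronic energy above the complex of the two partners at ωB97M-V/def2-TZVP//B3LYP-D3(BJ)/def2-SVP in the gas phase. The blind forecast of 15.0 kcal/mol for the barrier in electronic energy above the complex of the two partners at ωB97M-V/def2-TZVP//B3LYP-D3(BJ)/def2-SVP in the gas phase was 1.9 kcal/mol too low, which counts as a hit.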